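How close can a forecast made from the structures alone come to what the calculation finds for this step?

Let us take it patiently, in the order the forecaster met it. The forecaster saw the drawn structures, the list of bonds that change, the level and the medium. It saw no number of the calculation, neither an energy nor a distance. What lay in front of it was this reaction: `CC(C)[C:3]1=[CH:2][CH2:1][C:4]1=O>>CC(C)[C:3]([CH:2]=[CH2:1])=[C:4]=O`. As drawn, from left to right, this step is an electrocyclic ring opening of a cyclobutenone to a vinylketene.

Read the drawing before anything else. The reactant contains a four-membered ring. Within it, C3 is double-bonded to C2, C2 is joined to the saturated carbon C1, C1 is joined to the carbonyl carbon C4, and C4 closes back onto C3. The isopropyl group hangs on C3, outside the ring. In the product, C1 is a terminal methylene and C4 is the central carbon of a ketene, double-bonded to C3 and to the oxygen. So C4-C1 breaks, C4-C3 rises to a double bond, C2-C1 rises to a double bond, and C3-C2 drops to a single bond.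

Now the forecaster's reasoning. The forecaster reasoned that opening the ring would pay, while turning a ketone into a ketene would cost. It concluded that the two should come close to balancing. Ends so close in energy should place the transition state midway along the path. The forecaster expected a central transition state for that reason. For the barrier, the forecaster thought that the carbonyl group at C4 would take up electron density from the stretching bond. That should bring the barrier below that of a plain cyclobutene. It reasoned that a single bond would still have to break with little help from strong donors. The forecaster inferred its figure for the barrier from these two thoughts. For C4-C1, the forecaster pictured a bond stretched beyond a single bond, into the range of partly broken bonds in openings of this kind.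

With that in hand, we can go to the calculation and take the items one at a time. The level is B3LYP-D3(BJ)/def2-TZVP//B3LYP-D3(BJ)/def2-SVP in the gas phase and the energies are given in free energy (low modes after Grimme, 1 M), unless something else is named; a barrier is counted from the minimum at the reactant end of the path. For the opening of the ring, the calculation gives a barrier in free energy (low modes after Grimme, 1 M) above the minimum at the reactant end of the path at B3LYP-D3(BJ)/def2-TZVP//B3LYP-D3(BJ)/def2-SVP in the gas phase that comes to 23.8 kcal/mol. The blind forecast of 27.5 kcal/mol for the barrier in free energy (low modes after Grimme, 1 M) above the minimum at the reactant end of the path at B3LYP-D3(BJ)/def2-TZVP//B3LYP-D3(BJ)/def2-SVP in the gas phase came out 3.7 kcal/mol too high. The step as a whole comes with a -3.0 kcal/mol reaction energy in free energy (low modes after Grimme, 1 M) between the minima at the two ends of the path at B3LYP-D3(BJ)/def2-TZVP//B3LYP-D3(BJ)/def2-SVP in the gas phase. The saddle point has a single imaginary frequency of 670i cm-1, and the path has a single stage.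

Next, look at the one bond that breaks. It runs from a C4-C1 distance of 1.56 Å at the reactant end of the path to a C4-C1 distance of 2.12 Å at the transition state. The forecast of 2.10 Å for C4-C1 came out 0.02 Å too short, which counts as a hit.

Charges and bond orders come next. The bond orders are of Wiberg's kind, in the IAO basis and the charges are IAO charges, at B3LYP-D3(BJ)/def2-SVP. The two ends of the breaking bond carry 0.37 e on C4 at the reactant end of the path and -0.30 e on C1. The same two atoms then carry 0.38 e on C4 at the transition state and -0.38 e on C1.

Now stop at the saddle point and read all four bonds there. The breaking bond shows a C4-C1 bond order of 0.44, and C4-C1 has covered 57% of the way to its product bond order. Beside it stand a C4-C3 bond order of 1.31 and a C2-C1 bond order of 1.36. The remaining bond shows a C3-C2 bond order of 1.41. As to where the saddle point lies along the path, the blind forecast that the transition state would be central holds: the transition state is central.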